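`CC(=O)[N-:2][N+:3](C)=[CH2:9].C[C:1]#[C:4]Br`

An acetyl group sits on N2, a methyl group on N3 and two hydrogens on the methylene carbon C9, while the other partner carries a methyl group on C1 and a bromine atom on C4, as drawn in `CC(=O)[N-:2][N+:3](C)=[CH2:9].C[C:1]#[C:4]Br>>CC(=O)[N:2]1[N:3](C)[CH2:9][C:4](Br)=[C:1]1C`.

The step drawn here, read from left to right, is a 1,3-dipolar cycloaddition of an azomethine imine to an alkyne.

The azomethine imine `[CH2:9]=[N+:3](C)[N-:2]C(C)=O` offers a chain of three atoms, N2, N3 and C9, with a formal negative charge on N2, a formal positive charge on N3 and a double bond between N3 and C9. The alkyne `C[C:1]#[C:4]Br` offers C1 and C4, joined by a triple bond. Two bonds form: C9-C4 joins the methylene end of the azomethine imine to the bromine-bearing carbon, and N2-C1 joins the acetyl-bearing nitrogen to the methyl-bearing carbon of the alkyne. C9-N3 drops to a single bond, and C4-C1 drops to a double bond. The product `CC(=O)N1C(C)=C(Br)CN1C` is a five-membered ring that carries no formal charges.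

Barriers are heights above the separated molecules; nothing was optimised in a solvent model: the gas-phase geometries are kept, and the energy in such a model is computed on them as they are; barriers are told in electronic energy, at B3LYP-D3(BJ)/def2-SVP. For this step the calculation gives a barrier of 6.6 kcal/mol in the gas phase and of 7.9 kcal/mol in a conductor-like polarizable continuum model of toluene, and the shift is +1.3 kcal/mol. Among the steps counted for the class, 187 in all, a median shift of +1.7 kcal/mol is found, and a span of +1.0 kcal/mol to +3.0 kcal/mol for eight of ten; this step is one of the counted; it lies within that span. With a further step of the class in view, the barrier in the conductor-like model of toluene is estimated as the one in the gas phase plus 1.7 kcal/mol, in most cases within 1.3 kcal/mol, the farthest that the span runs from its median; the margin takes up the spread of the shift: how near a continuum model comes to a real solvent is another matter; with 1.3 kcal/mol of margin on 1.7 kcal/mol, eight cases of ten share the sign of the shift, while its size runs from +1.0 kcal/mol to +3.0 kcal/mol. Worked through for this step, 6.6 kcal/mol plus 1.7 kcal/mol equals 8.3 kcal/mol, and the calculation in the conductor-like model of toluene has 7.9 kcal/mol; the two lie 0.4 kcal/mol apart, inside the margin; without the 1.7 kcal/mol of the rule the gap is 1.3 kcal/mol.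

How often such an estimate holds was counted on some computed cases of the class; for further cases it may hold less often.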